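Let us begin with what the forecaster could see and what it could not. It had the two structures, the bonds that change, the level and the medium; it had no energy, no length and no charge from the calculation. We write the reaction on the board first: `C[N:2]=[N+:6]=[N-:7].CC(C)[C:8](C)=[CH2:9]>>CC(C)[C@:8]1(C)[N:7]=[N:6][N:2](C)[CH2:9]1`.

As drawn, from left to right, this step is a 1,3-dipolar cycloaddition of an azide to an alkene.

Partner A is `C[N:2]=[N+:6]=[N-:7]`, which bears N2, N6 and N7, and partner B is `[CH2:9]=[C:8](C)C(C)C`, which bears C8 and C9. Reading along partner A, N2 carries the methyl group, N6 is the central nitrogen with the formal plus charge, and N7 is the terminal nitrogen with the formal minus charge. Reading along partner B, C9 is the methylene end of the double bond, and C8 is the carbon that carries a methyl group and an isopropyl group. Two bonds form, N2-C9 and N7-C8, so a ring of five atoms closes through N2, N6, N7, C8 and C9. C9-C8 drops to a single bond, and N2-N6 drops to a single bond too. In the drawn product C8 is bonded to N7, C9, the methyl group and the isopropyl group, while C9 is a ring methylene between N2 and C8. The formal charges are gone from the product.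

Now the reasoning from the drawings alone. The forecaster reasoned that the alkene had no electron-withdrawing group to lower its acceptor level, and it reasoned that the alkyl groups would raise its donor level only modestly. It concluded that the frontier orbital gap would be large in both directions. The forecaster expected a slow thermal step, with the entropic penalty of bringing two molecules together added on top of the electronic barrier. The forecaster argued that attack at the methylene carbon would be easy, and it expected N2-C9 to be the shorter of the two new bonds. It expected N7-C8 to be the longer one, because C8 would turn into a quaternary centre next to an isopropyl group. The forecaster pictured a central transition state. Both forming bonds should stand clear of their final lengths there, and both should be well inside van der Waals contact.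

We turn to the calculation and take the saddle point first. The optimised structure is a true saddle point with a single imaginary frequency of 395i cm-1, and along the path the bonds change in one stage. N2-C9 makes up 47% of the stretching of the two forming bonds in the imaginary mode, and N7-C8 makes up 53% of the stretching of the two forming bonds in the imaginary mode.

Then the geometry of the new bonds. The structure has an N2-C9 distance of 2.15 Å at the transition state. The forecast of 2.12 Å for N2-C9 proved 0.03 Å too short, which counts as a hit. The second new bond stands at an N7-C8 distance of 2.21 Å. The forecast of 2.32 Å for N7-C8 proved 0.11 Å too long, which counts as a hit. N7-C8 at the transition state, 2.21 Å, is longer than N2-C9, 2.15 Å. For scale, we set beside these an N2-C9 distance of 1.46 Å at the product end of the path and an N7-C8 distance of 1.50 Å.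

Next we look at the electrons. Bond orders are Wiberg bond orders in the IAO basis and charges are IAO charges, at B3LYP-D3(BJ)/def2-SVP. For the two new bonds, the bond order of N2-C9 at the transition state, 0.33, and that of N7-C8, 0.32, are about the same. Among the bonds already present we read N2-N6 with a bond order of 1.43 at the transition state, C9-C8 with a bond order of 1.54 and N6-N7 with a bond order of 2.09. N2-C9 stands at 34% of its change in bond order, and N7-C8 stands at 33% of its change in bond order. The two forming bonds have made 34% of their change in bond order on average. The structure carries a synchronicity of 1.00 at the transition state. The blind forecast that the transition state would be central does not hold: the saddle point is early.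

What about the flow of charge between the two molecules? Partner A has taken up 0.06 e of charge at the transition state, and partner B has given up 0.06 e of charge at the transition state. Atom by atom, we set N2 with a charge of -0.28 e at the reactant end of the path beside N2 with a charge of -0.20 e at the transition state. At the methylene end we set C9 with a charge of -0.33 e at the reactant end of the path beside C9 with a charge of -0.26 e at the transition state. The other pair of reacting atoms starts with the terminal nitrogen, where N7 with a charge of -0.21 e at the reactant end of the path stands beside N7 with a charge of -0.19 e at the transition state. Its carbon has C8 with a charge of 0.04 e at the reactant end of the path beside C8 with a charge of 0.02 e at the transition state.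

Now we come to the energies. Here the level is ωB97M-V/def2-TZVP//B3LYP-D3(BJ)/def2-SVP in the gas phase, energies are told in free energy (harmonic, 1 M) and a barrier is measured from the separated molecules, save where something else is named. The step as a whole has a reaction energy of -16.5 kcal/mol at ωB97M-V/def2-TZVP//B3LYP-D3(BJ)/def2-SVP in the gas phase, in free energy (harmonic, 1 M), between the separate, relaxed molecules of the two sides.

Next we pull the saddle point apart into its two distorted molecules. The 21.3 kcal/mol of electronic energy to distort partner A, the 8.7 kcal/mol of electronic energy to distort partner B and the electronic interaction energy of -14.3 kcal/mol between them add up to the barrier of 15.7 kcal/mol in electronic energy above the separated molecules at B3LYP-D3(BJ)/def2-SVP in the gas phase. The electronic distortion energy of partner B at B3LYP-D3(BJ)/def2-SVP in the gas phase, 8.7 kcal/mol, is smaller than that of partner A, 21.3 kcal/mol.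

A word on the medium comes next. At B3LYP-D3(BJ)/def2-SVP, in electronic energy, a conductor-like polarizable continuum model of acetonitrile in place of the gas phase raises the barrier, counted from the separated molecules, by 1.7 kcal/mol. At B3LYP-D3(BJ)/def2-SVP, in electronic energy, the SMD (solvation model based on density) continuum model of acetonitrile in place of the gas phase moves the barrier, counted from the separated molecules, by 0.2 kcal/mol: the two values count as about the same.

Last comes the climb itself. On the geometries optimised at B3LYP-D3(BJ)/def2-SVP, the saddle point's and those of the minima on both sides, the barrier in free energy (harmonic, 1 M) above the separated molecules in the gas phase comes to 28.0 kcal/mol at B3LYP-D3(BJ)/def2-SVP, 32.4 kcal/mol at B3LYP-D3(BJ)/def2-TZVP, 33.0 kcal/mol at M06-2X/6-311+G(d,p), 36.7 kcal/mol at ωB97X-D/def2-TZVP and 34.3 kcal/mol at ωB97M-V/def2-TZVP. The blind forecast of 28.5 kcal/mol for the barrier in free energy (harmonic, 1 M) above the separated molecules at ωB97M-V/def2-TZVP//B3LYP-D3(BJ)/def2-SVP in the gas phase proved 5.8 kcal/mol too low.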